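`CCC(=O)C(C)(C)[c:9]1[n:3][s:8][c:2](=O)[o:7]1>>CCC(=O)C(C)(C)[C:9]#[N+:3][S-:8].O=[C:2]=[O:7]`

`CC(C)(C(F)(F)F)[c:9]1[n:3][s:8][c:2](=O)[o:7]1>>CC(C)(C(F)(F)F)[C:9]#[N+:3][S-:8].O=[C:2]=[O:7]`

As drawn, from left to right, either reaction is a loss of carbon dioxide from a 1,3,4-oxathiazol-2-one to a nitrile sulfide.

The propanoyl member and the trifluoromethyl member differ at one spot: the propanoyl member carries a propanoyl group, a ketone carbonyl with an ethyl group on it, where the trifluoromethyl member carries a trifluoromethyl group. Everything else in the two starting molecules is identical. Each has a five-membered ring made of one sulfur, one nitrogen, one oxygen and two carbons, with a carbonyl oxygen on one of those carbons. Walking round the ring by labels gives C9, N3, S8, C2, O7 and back to C9, and C2 is the carbonyl carbon. C9 carries the side chain, a quaternary carbon with two methyl groups and the group that varies. The varied group therefore sits outside the ring, on the carbon next to C9, and that carbon is itself not a reacting atom. The bond work is the same in both members: C9-O7 breaks and S8-C2 breaks, and the ring falls into two fragments. In the drawn product, C9-N3 is a triple bond. C2 and O7 leave with the carbonyl oxygen as carbon dioxide. C9, N3 and S8 stay on the side chain as the nitrile sulfide, drawn with a positive charge on N3 and a negative charge on S8.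

The energies in both media rest on the geometries optimised in the gas phase; the numbers compared are electronic energies at B3LYP-D3(BJ)/def2-SVP; two barriers that lie 1.0 kcal/mol or less apart count as too close to call; the zero of both barriers is the reactant at its lowest located minimum.

In the gas phase the calculation gives 31.9 kcal/mol for the propanoyl member and 34.7 kcal/mol for the trifluoromethyl member; the propanoyl member's is the lower by 2.8 kcal/mol.

In a conductor-like polarizable continuum model of toluene one finds a barrier of 31.2 kcal/mol for the propanoyl member and of 34.4 kcal/mol for the trifluoromethyl member: the propanoyl member has the lower barrier, by 3.2 kcal/mol.

Between the gas phase and the conductor-like model of toluene the two barriers move by -0.7 kcal/mol (the propanoyl member) and -0.3 kcal/mol (the trifluoromethyl member); the trifluoromethyl member's barrier less the propanoyl member's makes a gap of +2.8 kcal/mol before the change and of +3.2 kcal/mol after, a move of 0.4 kcal/mol.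

Among 189 counted pairs that 157 reactions of the class form, by size, the median move is 0.5 kcal/mol for a barrier and 0.3 kcal/mol for a gap, and eight gaps of ten move by 0.6 kcal/mol or less; among the 73 pairs with a called gap in the gas phase the order is the same in the conductor-like model of toluene for 63, the other way round for none and too close to call for 10; this pair is among those counted.

If a further pair of this class is in question, carry the gap over from the gas phase to the conductor-like model of toluene unchanged and allow 0.6 kcal/mol, which covers eight cases of ten; the barriers themselves move somewhat further: 0.5 kcal/mol in the median against 0.3 kcal/mol, less than twice as far; none of these numbers says how accurate the continuum model is.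

With 0.4 kcal/mol, the move of this pair's gap lies within the allowance of 0.6 kcal/mol; and the order stands: the lower barrier is the propanoyl member's in the gas phase and in the conductor-like model of toluene.

How often such an estimate holds was counted on some computed cases of the class; for further cases it may hold less often.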